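Look at the drawn structures first: `c1cc(/[CH:6]=[CH:8]/C(NNc2c(Cl)cncc2Cl)=O)ccc1.[CH:7]1[CH:1]=[CH:2]C[CH:9]=1.c1c(cc(cc1C(F)(F)F)C(F)(F)F)NC(=S)NC1CCCCC1>>Clc1cncc(Cl)c1NNC([C@H:8]1[C@H:9]2[CH:7]=[CH:1][C@H:2](C2)[C@@H:6]1c1ccccc1)=O.FC(c1cc(cc(c1)NC(=S)NC1CCCCC1)C(F)(F)F)(F)F`. What do you see on the left? In the substrate, C8 and C6 are joined by a double bond. C8 carries the carbonyl group and C6 carries the phenyl ring. In the cyclopentadiene, C2 is double-bonded to C1, and C7 is double-bonded to C9. And on the right? C6-C2 and C8-C9 are new bonds. C1-C7 rises to a double bond, while C8-C6, C2-C1 and C7-C9 each drop to a single bond. The aryl cyclohexyl thiourea stands unchanged on both sides of the arrow.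

Read left to right, the step is a Diels-Alder reaction of an unsaturated carbonyl compound with a thiourea beside it.

What can you reason from the drawing? The forecaster was given the drawings, the bonds that change, the method and what was asked, but no number. The forecaster reasoned that the hydrazide carbonyl would be a weaker acceptor than that of a ketone or ester, since its nitrogen would donate into it. The phenyl group on C6 should raise the barrier too, since its conjugation with the alkene would be partly lost. The thiourea was thought to recover part of that by drawing density from the carbonyl. The forecaster judged that these effects would settle on one figure for the barrier.

And the geometry? The forecaster reasoned that the carbonyl would polarise the alkene and make C6 the electrophilic end. C6-C2 should therefore form ahead of C8-C9. The phenyl group should oppose this, since it would hinder approach to C6 and favour some bonding at C8. The forecaster concluded that C6-C2 would be the shorter of the two new bonds at the transition state.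

So how high is the climb? The origin of energies and structures is OrbMol v2, a neural network potential. The potential imitates ωB97M-V/def2-TZVPD. A small network trained on like steps at the potential's target DFT level corrected both geometries and energies. Gas-phase electronic energy is meant, measured from the starting minimum; in that minimum the molecules form a single complex. For this step the calculation arrives at a barrier that comes to 18.5 kcal/mol. The blind forecast of 19.0 kcal/mol for the barrier ended up 0.5 kcal/mol too high. The step as a whole comes with a -21.3 kcal/mol reaction energy, from start to end of the path, where the products lie together as one complex. A single conformer and arrangement of the partners was followed, and a lower one is not ruled out.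

What does the saddle point look like? Bond orders are Wiberg's, computed with GFN2-xTB. The alkene of the substrate shows a C8-C6 bond order of 1.40 in the transition state. In the cyclopentadiene you find a C2-C1 bond order of 1.42, a C1-C7 bond order of 1.41 and a C7-C9 bond order of 1.48. The two new bonds carry a C6-C2 bond order of 0.38 and a C8-C9 bond order of 0.27.

Now the distances. The optimised structure has C6-C2 measuring 2.09 Å in the transition structure, beside C6-C2 measuring 1.57 Å at the path's product end. The blind guess of 2.14 Å for C6-C2 in the transition structure turned out 0.05 Å too long. For the second new bond you read a C8-C9 distance of 2.30 Å at the saddle, beside C8-C9 at 1.56 Å in the path's last minimum. The blind guess of 2.33 Å for C8-C9 at the saddle came out 0.03 Å too long. Not drawn is a hydrogen bond at all three points, from a hydrogen on nitrogen of the aryl cyclohexyl thiourea to a carbonyl oxygen. Not drawn is a hydrogen bond at the start and at the end, from another hydrogen on nitrogen of the aryl cyclohexyl thiourea to a carbonyl oxygen. The carbonyl group on the alkene lies under the diene (endo), and the other approach is not told here.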